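Exam question: trace the step `F[C:9]F.FC(F)[C:7]1=[CH:5]CCCC1>>FC(F)[C@:7]12CCCC[C@H:5]1[C:9]2(F)F` from the reactant end of its path to the product end, and state where its transition state lies.

Answer. The structures come first. On the left stands a single carbon, C9, which carries two fluorine atoms and has no other neighbour. The second reactant is a six-membered ring with one double bond in it, and the ends of that double bond are C7 and C5. C7 carries the difluoromethyl group, whose carbon bears two fluorine atoms and one hydrogen, and C7 is also joined to a ring methylene. C5 carries one hydrogen and is likewise joined to a ring methylene. Four methylene groups link the two ends of the double bond the long way round the ring. The right-hand structure holds a three-membered ring fused to the six-membered ring. In it C9 is bonded to C7 and to C5 and still carries its two fluorine atoms, C7 has four carbon neighbours, and C5 keeps its hydrogen. Two bonds form, C9-C7 and C9-C5, and C7-C5 drops to a single bond.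

The step drawn here, read from left to right, is an addition of a singlet carbene to an alkene (cyclopropanation).

The drawing shows what is joined to what. It leaves open how high the path climbs from the complex of the two reactants and where along the path the transition state stands. Both new bonds end on C9, and the atoms to watch are C9, C7 and C5.

Here the level is B3LYP-D3(BJ)/def2-SVP in the gas phase, energies are told in electronic energy and a barrier is measured from the complex of the two partners, save where something else is named. The bond orders are of Wiberg's kind, in the IAO basis.

Take C9 with its distances to C7 and C5: the point at 4% of the stretch of the path in which the bonds change has an electronic energy at B3LYP-D3(BJ)/def2-SVP in the gas phase of 1.9 kcal/mol above the complex of the two partners, with 2.83 Å for C9-C7 (bond order 0.08), 2.57 Å for C9-C5 (0.09).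

How high above the complex of the two partners does the transition state stand? The calculation gives a barrier of 7.7 kcal/mol above the complex of the two partners, in electronic energy at B3LYP-D3(BJ)/def2-SVP in the gas phase. Beside it stands a barrier of 13.7 kcal/mol above the complex of the two partners, in electronic energy at ωB97M-V/def2-TZVP//B3LYP-D3(BJ)/def2-SVP in the gas phase.

Where along the path does the transition state lie? 45% of the stretch of the path in which the bonds change lies before the transition state. Judged by how far the bond changes have come at the transition state, 42% on average (under 40% early, over 60% late), the transition state is central; the per cent of the stretch says where it lies on the way, which is another measure. The path runs in one stage.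

Back to C9, C7 and C5: the point at 75% of the stretch of the path in which the bonds change has an electronic energy at B3LYP-D3(BJ)/def2-SVP in the gas phase of 0.5 kcal/mol below the complex of the two partners, with 2.11 Å for C9-C7 (bond order 0.64), 1.52 Å for C9-C5 (0.94).

From the point at 75% of that stretch the energy has 46.6 kcal/mol yet to fall to the minimum at the product end of the path. The step has a reaction energy that comes to -47.1 kcal/mol between the minima at the two ends of the path, in electronic energy at B3LYP-D3(BJ)/def2-SVP in the gas phase.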